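Which bonds have to be made and which broken, and between which labelled atoms, in `C[SiH:2](C)[CH2:4][C:7](c1ncco1)=[O:6]>>C[SiH:2](C)[O:6][C:7](c1ncco1)=[CH2:4]`? The step drawn here, read from left to right, is a 1,3-shift of a silyl group from carbon to oxygen. Si2-O6 is the bond to make and Si2-C4 is the bond to break, and you can read both straight off the labels.

What is the molecule on the left of the arrow? It is a ketone whose carbonyl carbon is C7, double-bonded to O6. C7 has two further neighbours. One is the methylene carbon C4. The other is a carbon of an oxazole, a five-membered ring of three carbons, one nitrogen and one oxygen, and this ring carbon stands between the ring nitrogen and the ring oxygen.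

What sits on silicon? Si2 carries two methyl groups and one hydrogen, and its fourth bond goes to C4. C4 in turn holds Si2, C7 and two hydrogens. Which atoms does the silicon span in this shift? C4 and O6, the two ends of the chain that runs through C7.

What of the two bonds along that chain? C4-C7 rises to a double bond, and C7-O6 drops to a single bond. Does anything change at the methyl groups, at the hydrogen on silicon or in the oxazole ring? No: each of these stays as drawn on both sides of the arrow.

The product is a silyl enol ether: O6 now bridges Si2 and C7, and C4 is a terminal methylene bearing two hydrogens.

Counted from the reactant at its lowest located minimum: electronic energies, gas phase, geometries from B3LYP-D3(BJ)/def2-SVP throughout. From B3LYP-D3(BJ)/def2-SVP to ωB97M-V/def2-TZVP this step's barrier goes from 36.8 kcal/mol to 33.4 kcal/mol: by -3.4 kcal/mol. In its class, 118 steps computed alike, the same change comes to -3.5 kcal/mol in the median and to between -4.1 kcal/mol and -2.7 kcal/mol in eight of ten: this step lies inside that span. The barrier at B3LYP-D3(BJ)/def2-SVP with the class's median added came within 0.8 kcal/mol of the barrier at ωB97M-V/def2-TZVP in eight of ten or more of these steps: allow for as much on a next step of the class. For this step the sum is 33.3 kcal/mol and the barrier at ωB97M-V/def2-TZVP 33.4 kcal/mol: 0.1 kcal/mol apart, within the allowance; without the median added the miss is 3.4 kcal/mol; this step is itself among the 118 steps counted.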